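Question: how does `N#CCC1(O)CC1` break apart into `C=C=N` and `OC1=CC1`, where on the path does the transition state lie, and how high is the barrier?

The labelled reaction is `O[C:6]1([CH2:7][C:4]#[N:8])C[CH2:2]1>>[NH:8]=[C:4]=[CH2:7].O[C:6]1=[CH:2]C1`. C6 is a carbon of a three-membered ring. It carries a hydroxyl group and the methylene carbon C7. C7 is joined to C4, the carbon of the cyano group, and C4 is joined to N8. C2 is the ring carbon next to C6, and it carries H2. The atoms C6, C7, C4, N8, H2 and C2 form a ring of six atoms in the transition state. Around this ring, N8-H2 forms, C2-H2 breaks and C6-C7 breaks. C6-C2 rises to a double bond inside the small ring. C7-C4 rises to a double bond as well, and C4-N8 drops to a double bond. One fragment keeps the three-membered ring and the hydroxyl group. The other fragment keeps the methylene end, C4 and N8 with the former H2 on it.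

What would one expect from the structures alone? The forecaster reasoned that the hydroxyl group would steady positive character growing at C6 and that the cyano group would steady negative character growing at C7. It therefore expected the cleavage of C6-C7 to come before the transfer of H2 to N8. The forecaster argued that N8 would become a useful acceptor only once negative character at C7 had spread onto it. The forecaster judged the cyano nitrogen to be a weak acceptor that would have to leave its linear arrangement to reach H2. It also expected the new double bond inside the small ring to be costly. The forecaster thought the reaction would therefore be endothermic, so that the transition state should be late. It expected no intermediate, so the path should run in one stage. From the same features the forecaster expected a costly step and guessed a barrier accordingly.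

Now the path itself. On conventions, the level is B3LYP-D3(BJ)/def2-SVP in the gas phase and the energies are given in electronic energy, unless something else is named; a barrier is counted from the minimum at the reactant end of the path. For the bonds, the bond orders are of Wiberg's kind, in the IAO basis and the charges are IAO charges.

The place to look in the middle of the stretch is the link between the small ring and the methylene carbon, and beside it the position of H2 between C2 and N8: 50% into the stretch of the path in which the bonds change, the electronic energy at B3LYP-D3(BJ)/def2-SVP in the gas phase stands at 62.3 kcal/mol above the minimum at the reactant end of the path; N8-H2 is 1.68 Å long (bond order 0.11), C2-H2 is 1.12 Å long (0.81), C6-C7 is 2.40 Å long (0.53).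

Where does the transition state lie? The calculation finds that the transition state comes at 71% of the stretch of the path in which the bonds change. On its position, the blind forecast that the transition state would be late holds: judged by how far the bond changes have come, the transition state is late.

Do the bonds change one after the other? The calculation finds that C6-C7 reaches half of its change at 55% of the stretch of the path in which the bonds change. For the hydrogen, C2-H2 reaches half of its change at 67% of that stretch, and N8-H2 reaches half of its change at 68% of that stretch. On the sequence, the blind forecast that C6-C7 would change before N8-H2 along the path has the numbers leaning in its favour: they put C6-C7 ahead, though not by enough on every measure for a firm call.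

What remains to look at is the product end, where the two fragments and the place of H2 can be read: 99% into the stretch of the path in which the bonds change, the electronic energy at B3LYP-D3(BJ)/def2-SVP in the gas phase stands at 71.8 kcal/mol above the minimum at the reactant end of the path; N8-H2 is 1.05 Å long (bond order 0.81), C2-H2 is 2.01 Å long (0.06), C6-C7 is 2.86 Å long (0.04). On the shape of the path, the blind forecast that the path would run in one stage holds: the path runs in one stage.

How high is the climb? The calculation gives a barrier of 78.8 kcal/mol in electronic energy above the minimum at the reactant end of the path at B3LYP-D3(BJ)/def2-SVP in the gas phase. Beside it stands a barrier of 87.8 kcal/mol in electronic energy above the minimum at the reactant end of the path at ωB97M-V/def2-TZVP//B3LYP-D3(BJ)/def2-SVP in the gas phase. On the height, the blind forecast of 62.0 kcal/mol for the barrier in electronic energy above the minimum at the reactant end of the path at B3LYP-D3(BJ)/def2-SVP in the gas phase came out 16.8 kcal/mol too low.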